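`[H]/N=[C:1]([O:9]C)\[C:7](C)=[CH:4]/C`

C4-O9 has to be made and C1-O9 has to be broken: where do those atoms sit? Look at the reaction as drawn, `[H]/N=[C:1]([O:9]C)\[C:7](C)=[CH:4]/C>>C[O:9][CH:4](C)[C:7](C)=[C:1]=N`. What changes in this step is this: a carbon-oxygen bond forms, a carbon-oxygen bond breaks, a carbon-carbon single bond becomes a double bond and a carbon-carbon double bond becomes a single bond; the class of this step holds steps that start from one molecule, taken from two public data sets and computed anew, that share one pattern of such changes with it. Of a structure only the changing bonds, and which of them have an atom in common, decide on membership; 10 non-hydrogen atoms is the largest member's size.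

What is the starting molecule? It is an open chain with a carbon-nitrogen double bond at one end. C1 carries that nitrogen, which bears one hydrogen, and it also carries the methoxy group through O9. C1 is joined to C7, and C7 carries a methyl group and is doubly bonded to C4. C4 bears one hydrogen and a methyl group.

Where does the oxygen have to travel? The methoxy group passes from C1 to C4, across C7. C7-C4 drops to a single bond, and C1-C7 rises to a double bond. At the saddle point, C1, C7, C4 and O9 form a ring of four atoms.

What is new in the product? It is a ketenimine: C1 now has double bonds to C7 and to the nitrogen and bears no oxygen, and C4 now bears the methoxy group along with its hydrogen and its methyl group.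

Counted from the minimum at the reactant end of the path: electronic energies, gas phase, geometries from B3LYP-D3(BJ)/def2-SVP throughout. This step's barrier reads 70.5 kcal/mol at B3LYP-D3(BJ)/def2-SVP and 71.0 kcal/mol at ωB97M-V/def2-TZVP, a move by +0.5 kcal/mol. Among the 302 steps of its class computed alike the median move is +0.7 kcal/mol; between -1.5 kcal/mol and +4.4 kcal/mol lie eight of ten: this step lies inside that span. The class moves by +0.7 kcal/mol in the median, by less than its allowance; on a single step the median may help or not; what carries over to a next step computed alike is the barrier at B3LYP-D3(BJ)/def2-SVP plus the class's median, with an allowance of 3.7 kcal/mol, as an estimate of the barrier at ωB97M-V/def2-TZVP: it held in eight of ten or more of these steps. With nothing added this step's barriers at B3LYP-D3(BJ)/def2-SVP and at ωB97M-V/def2-TZVP lie 0.5 kcal/mol apart; the class's median added gives a sum of 71.2 kcal/mol, 0.2 kcal/mol away: within the allowance. This step is itself among the 302 steps counted.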